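You are handed what the forecaster was handed: the drawn structures, the list of bonds that change, the level, the medium and the questions to answer. You are handed no number from the calculation. So what is there to look at? Partner A is `N=[C:1]=[O:6]`, which bears C1 and O6, and partner B is `N[O:4][CH:3]=O`, which bears C3 and O4. In partner A, C1 is the central carbon, doubly bonded to nitrogen and to O6. In partner B, C3 is a formyl carbon singly bonded to O4, and O4 carries the amino group. Two bonds form, C1-O4 and C3-O6, while C3-O4 breaks and C1-O6 drops to a single bond. The reacting atoms C1, O4, C3 and O6 make a ring of four atoms at the transition state.

What would you make of that? The forecaster reasoned that C3 would be an acyl group passing between two oxygens. It expected the forming and breaking bonds at C3 to be of the same kind. It expected the transition state to be nearly symmetric about C3, with C3-O4 a little shorter than C3-O6 and both stretched beyond a normal single bond. And the energy? The forecaster reasoned that a four-membered cyclic arrangement would give poor orbital alignment for the migrating carbon. It expected no proton shuttle to relieve the charge build-up. It thought the carbonyl character of the formyl group should soften this compared with an alkyl migration. The forecaster concluded that these points would fix the height of the barrier. It judged that the transition state would sit centrally between reactant and product.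

Now open the calculation, and take the bond that breaks. The optimised structures have C3-O4 at 1.36 Å at the reactant end of the path and C3-O4 at 1.70 Å at the transition state. The forecast of 1.78 Å for C3-O4 is 0.08 Å longer than the calculated value and counts as a hit.

And the bond that forms at C3? The saddle point has C3-O6 at 1.97 Å. The forecast of 1.90 Å for C3-O6 is 0.07 Å shorter than the calculated value and counts as a hit. At the far end you find C3-O6 at 1.38 Å at the product end of the path.

The other forming bond appears as C1-O4 at 1.52 Å at the transition state, and then as C1-O4 at 1.35 Å at the product end of the path.

What does it cost to reach this geometry? Energies are given in electronic energy at ωB97M-V/def2-TZVP//B3LYP-D3(BJ)/def2-SVP in the gas phase, unless something else is named, and a barrier is counted from the separated molecules. The barrier in electronic energy above the separated molecules in the gas phase, always with the saddle point and the minima on both sides as optimised at B3LYP-D3(BJ)/def2-SVP, comes to 39.8 kcal/mol at B3LYP-D3(BJ)/def2-SVP, 44.0 kcal/mol at M06-2X/def2-TZVP and 42.2 kcal/mol at ωB97M-V/def2-TZVP. The blind forecast of 42.0 kcal/mol for the barrier in electronic energy above the separated molecules at ωB97M-V/def2-TZVP//B3LYP-D3(BJ)/def2-SVP in the gas phase lies 0.2 kcal/mol under the calculated value and counts as a hit.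

Now look at the bonding itself, where the charges are IAO charges and the bond orders are of Wiberg's kind, in the IAO basis, at B3LYP-D3(BJ)/def2-SVP. The calculation has C1-O4 with a bond order of 0.70 at the transition state, C3-O6 with a bond order of 0.30 and C3-O4 with a bond order of 0.50. Beside them stands C1-O6 with a bond order of 1.40.

Where does the charge go? Partner A has taken up 0.26 e of charge at the transition state, and partner B has given up 0.26 e of charge at the transition state. On the oxygen of partner A you read -0.30 e on O6 at the reactant end of the path and -0.47 e on O6 at the transition state. On the oxygen of partner B you read -0.27 e on O4 at the reactant end of the path and -0.19 e on O4 at the transition state.

How far has each bond travelled? C1-O4 has covered 66% of the way to its product bond order. Next, C3-O6 has covered 30% of the way to its product bond order, and C3-O4 has covered 53% of the way to its product bond order. On average the three forming and breaking bonds stand at 50% of their change in bond order, and the structure has a synchronicity of 0.80 at the transition state. Along the path the bonds change in one stage, and along the path C1-O4 changes before C3-O6. So where on the path does the saddle point stand? The blind forecast that the transition state would be central holds: the transition state is central.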